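Bonds to account for in `C[CH:2]=[N+:3]=[N-:4].C[C:7]1=[C:1](C)C(=O)OC1=O>>C[C@H:2]1[N:3]=[N:4][C@:1]2(C)C(=O)OC(=O)[C@:7]12C`: C2-C7 is a new bond and N4-C1 is a new bond, C2-N3 drops to a single bond, and C7-C1 drops to a single bond. As drawn, from left to right, this step is a 1,3-dipolar cycloaddition of a diazo compound to an alkene.

Now the partners, for my own later reading. The diazo compound `C[CH:2]=[N+:3]=[N-:4]` is diazoethane. Its reacting unit is the chain of C2, N3 and N4: C2 is double bonded to N3, and N3 is double bonded to the terminal N4. As drawn, N3 carries the formal plus charge and N4 the formal minus charge. C2 carries one methyl group and one hydrogen, and N4 carries no substituent.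

The alkene `C[C:7]1=[C:1](C)C(=O)OC1=O` is dimethylmaleic anhydride. Its ring has five atoms: C7, C1, two carbonyl carbons and the ring oxygen. The double bond C7-C1 lies inside that ring. Neither alkene carbon bears a hydrogen. C7 carries a methyl group and one carbonyl carbon of the anhydride, and C1 carries a methyl group and the other carbonyl carbon. The groups on C7 and C1 are identical, so the alkene is symmetric as drawn, and each of its carbons has a carbonyl group right next to it.

The pairing to keep straight: C2, the substituted end of the diazo chain, goes to C7, and N4, the bare end, goes to C1.

The product `C[C@H:2]1[N:3]=[N:4][C@:1]2(C)C(=O)OC(=O)[C@:7]12C` has a new five-membered ring made of C2, N3, N4, C1 and C7. It shares the C1-C7 edge with the anhydride ring, which stays in place with both carbonyl groups and its ring oxygen. N3-N4 is drawn as a double bond on both sides of the arrow, and the product drawing has no formal charges. C2 now bears its methyl group, its hydrogen, N3 and C7. C1 bears its methyl group, a carbonyl carbon, N4 and C7. C7 bears its methyl group, the other carbonyl carbon, C2 and C1. All three of these carbons are drawn as stereocentres.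

At the saddle point, the reacting atoms C2, N3, N4, C1 and C7 form a ring of five atoms.

Energies are electronic, at B3LYP-D3(BJ)/def2-SVP in the gas phase, counted from the complex of the two partners; how far a bond has come means the share made of its change in Wiberg bond order between the path's two ends. 15.4 kcal/mol up to the saddle point, -16.9 kcal/mol from end to end of the path. The saddle point in numbers: C2-C7 2.20 Å (bond order 0.37) and N4-C1 2.26 Å (bond order 0.29). 35%: so far, on the mean, the two forming bonds have come at the saddle point; over 657 steps of the class, computed alike, the median is 34%, and the middle eight tenths run from 27% to 39%: this step lies inside that span. Of these steps the half with a reaction energy of -23.3 kcal/mol or under has its saddle points at a median of 32%, the other half at 37%: in this class the bonds have come less far at the saddle points of the more downhill steps; this step is of the less downhill half. Beside two other classes computed alike, from the most downhill on, each with its median reaction energy and the median of how far the bonds have come at its saddle points: a 1,3-dipolar cycloaddition of a nitrile imine to an alkene, 273 steps: -56.0 kcal/mol, 23%; this step's class, 657 steps: -23.3 kcal/mol, 34%; a [1,5]-sigmatropic shift of a silyl group around a cyclopentadiene ring, 152 steps: +1.4 kcal/mol, 51%. For steps of this kind the more reliable ωB97M-V/def2-TZVP puts the reaction energy about 8 kcal/mol lower than B3LYP-D3(BJ)/def2-SVP does, which would make it about -25 kcal/mol for this step. At ωB97M-V/def2-TZVP the median reaction energy for this step's class would be about -31 kcal/mol in place of -23.3 kcal/mol.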